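`C[C:6](=[O:1])[CH:5]=[C:3]=[O:7].CC[C:2]#[CH:9]>>CC[c:2]1[c:3](=[O:7])[cH:5][c:6](C)[o:1][cH:9]1`

`C[C:6](=[O:1])[CH:5]=[C:3]=[O:7].Brc1ccc([C:2]#[CH:9])cc1>>C[c:6]1[o:1][cH:9][c:2](-c2ccc(Br)cc2)[c:3](=[O:7])[cH:5]1`

Read from left to right, both reactions drawn here are of one class: each is a [4+2] cycloaddition of an alpha-oxoketene with an alkyne to a 4H-pyran-4-one.

The single change between the two drawings is the group on C2 of the alkyne: the ethyl member has an ethyl group there, and the 4-bromophenyl member has a benzene ring joined through one ring carbon, with bromine on the ring carbon opposite. The alpha-oxoketene is the same molecule in both members. A methyl group and the oxygen O1 stand on its carbonyl carbon C6, and C6 is joined to C5, which carries one hydrogen. C5 is double-bonded to the ketene carbon C3, which holds O7 by a double bond. In each alkyne, C2 and C9 share the triple bond, and the terminal atom C9 carries one hydrogen. In both members two bonds form, O1-C9 and C3-C2, and none breaks. O1-C6 drops to a single bond, C5-C3 drops to a single bond, and C6-C5 rises to a double bond. C9-C2 goes from the triple bond of the alkyne to a ring double bond. The varied group sits directly on C2, an atom of the new bond C3-C2. Each product has a six-membered ring with one oxygen atom in it. That ring runs O1, C9, C2, C3, C5, C6 and closes back on O1. O7 stands outside the ring as the carbonyl oxygen on C3, and the methyl group stays on C6. The ethyl member's product carries its ethyl group on C2, next to the carbonyl carbon C3, and the 4-bromophenyl member's product carries its bromine-bearing benzene ring at that position.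

One set of geometries, from B3LYP-D3(BJ)/def2-SVP, serves both kinds of energy, and the harmonic frequencies come from there too; the level B3LYP-D3(BJ)/def2-SVP and the gas phase apply to every barrier here; which barrier is the lower is said only for gaps over 1.0 kcal/mol; the zero of both barriers is the separated molecules; a free energy here means 298.15 K and an ideal gas at 1 atm for every molecule; two freely moving molecules have become one body at the saddle point, which trades translation and rotation for vibration, and the free energy counts this trade where the electronic energy does not. The barriers in electronic energy are 15.5 kcal/mol for the ethyl member and 16.9 kcal/mol for the 4-bromophenyl member, a gap of 1.4 kcal/mol with the ethyl member as the lower. The ethyl member's barrier stands at 28.8 kcal/mol and the 4-bromophenyl member's at 29.9 kcal/mol in free energy; the ethyl member's is the lower by 1.1 kcal/mol. The ethyl member's barrier moves by +13.3 kcal/mol from electronic energy to free energy, the 4-bromophenyl member's by +13.0 kcal/mol; the 4-bromophenyl member's barrier less the ethyl member's makes a gap of +1.4 kcal/mol before the change and of +1.1 kcal/mol after, a move of 0.3 kcal/mol. For the 299 pairs counted in this class, which 216 reactions make up, 12.7 kcal/mol is the median size of a barrier's move and 0.5 kcal/mol that of a gap's; eight of ten gaps move by 0.8 kcal/mol or less; of the 196 pairs whose gap is called in electronic energy, the order in free energy is the same in 170, the reverse in none and too close to call in 26; this pair is among those counted. Should a further pair of this class come up, the estimate of the gap in free energy is the gap in electronic energy, to within 0.8 kcal/mol in eight cases of ten; the barriers themselves move at least twice as far: 12.7 kcal/mol in the median against 0.5 kcal/mol; these numbers leave aside how near the harmonic treatment comes to the truth. The gap of this pair moves by 0.3 kcal/mol, which lies within the 0.8 kcal/mol that covers eight cases of ten; the ethyl member has the lower barrier in electronic energy and in free energy alike: the order holds.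

How often such an estimate holds was counted on some computed cases of the class; for further cases it may hold less often.

B3LYP-D3(BJ)/def2-SVP puts the electronic barriers too low: on the same geometries ωB97M-V/def2-TZVP gives 24.0 kcal/mol for the ethyl member and 25.0 kcal/mol for the 4-bromophenyl member.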